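`[CH2:8]=[CH:7][CH:5]=[CH2:1].C1CC1[CH:3]=[O:4]>>C1CC1[C@@H:3]1[CH2:8][CH:7]=[CH:5][CH2:1][O:4]1`

`[CH2:8]=[CH:7][CH:5]=[CH2:1].CC(C)[CH:3]=[O:4]>>CC(C)[C@H:3]1[CH2:8][CH:7]=[CH:5][CH2:1][O:4]1`

One class holds both reactions shown: taken from left to right as drawn, either one is a hetero-Diels-Alder reaction of a diene with a heterodienophile.

One group is exchanged between the two drawings: the cyclopropyl member has a cyclopropyl group on C3, and the isopropyl member has an isopropyl group there. The left-hand side of each reaction holds two molecules: butadiene, with the carbon chain C8, C7, C5, C1, and an aldehyde, with C3 as its carbonyl carbon and O4 as its oxygen. The right-hand side holds one molecule, a six-membered ring containing O4. Two bonds are new on this side: C8-C3 forms and C1-O4 forms. C3-O4, C8-C7 and C5-C1 each drop to a single bond, and C7-C5 rises to a double bond. The exchanged group sits directly on C3, an atom whose bonds change: on the carbonyl carbon at the left, and on the ring carbon joined to O4 and C8 at the right.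

A difference of 1.0 kcal/mol or less is too close to call; above that, the lower reaction energy is the more negative or less positive one; in the solvent model no structure is relaxed again: reactants and products stand as optimised in the gas phase; both reaction energies are defined alike: the difference between the separate, relaxed molecules of the two sides, with the left-hand side subtracted; only the medium changes; the reaction energies stay electronic and at B3LYP-D3(BJ)/def2-SVP.

For the reaction energy in the gas phase the calculation returns -22.6 kcal/mol for the cyclopropyl member and -25.9 kcal/mol for the isopropyl member: the isopropyl member is lower in reaction energy by 3.3 kcal/mol.

The cyclopropyl member's reaction energy in a conductor-like polarizable continuum model of acetonitrile amounts to -20.5 kcal/mol, the isopropyl member's to -23.0 kcal/mol: a difference of 2.5 kcal/mol, and the isopropyl member lies lower.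

On paper, the isopropyl member's reaction forwards and the cyclopropyl member's backwards add up to an exchange, whose energy is the isopropyl member's reaction energy less the cyclopropyl member's.

From the gas phase to the conductor-like model of acetonitrile, +2.1 kcal/mol is the shift of the cyclopropyl member's reaction energy and +2.9 kcal/mol that of the isopropyl member's: the difference goes from -3.3 kcal/mol to -2.5 kcal/mol, a change of 0.8 kcal/mol.

Within the class (479 counted pairs from 470 reactions), signs aside, the median is 2.1 kcal/mol for a reaction energy's shift and 0.6 kcal/mol for a difference's change, and 1.3 kcal/mol bounds the change in eight pairs out of ten; a lower member can be named in the gas phase in 337 pairs: in the conductor-like model of acetonitrile the same member is lower in 318, the other in 1, and the call is too close in 18; this pair was itself counted.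

For a pair of the class that was not counted, take the difference as it stands in the gas phase and use that value in the conductor-like model of acetonitrile: eight pairs out of ten stay within 1.3 kcal/mol; of the 337 ranked pairs the ranking survives in 318; the 0.6 kcal/mol of a difference compares with 2.1 kcal/mol for a reaction energy on its own: at least double; the counts compare one setting with the other and give no verdict on the continuum model.

The rule, applied to this pair, misses by 0.8 kcal/mol, within the 1.3 kcal/mol allowed; the ranking is the same both times: the isopropyl member lies lower in the gas phase and in the conductor-like model of acetonitrile.

How often such an estimate holds was counted on some computed cases of the class; for further cases it may hold less often.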